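`CS[C:1](=[S:3])[O:6][C@@H:2](CC(C)C)[CH3:8]`

What is the barrier of this step, and how does its number change with the level of theory and the medium in which it is quoted?

C1 carries a methylthio group and is doubly bonded to S3, and O6 links C1 to C2. C2 carries an isobutyl group and the methyl carbon C8, and H8 is one of the hydrogens of C8. The step as drawn is `CS[C:1](=[S:3])[O:6][C@@H:2](CC(C)C)[CH3:8]>>CS[C:1]([SH:3])=[O:6].CC(C)C[CH:2]=[CH2:8]`.

As drawn, from left to right, this step is a Chugaev elimination.

H8-S3 forms, while H8-C8 and C2-O6 break. C8-C2 rises to a double bond, O6-C1 rises to a double bond and C1-S3 drops to a single bond. The six atoms S3, C1, O6, C2, C8 and H8 form the ring of the transition state.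

From these structures one would expect S3 to act as a soft hydrogen acceptor. The forecaster reasoned that this sulfur would give a lower barrier than a simple ester pyrolysis. The forecaster thought that donation from the methylthio group into the developing carbonyl would weaken C2-O6. For the whole step, the forecaster argued that a carbon-carbon pi bond, a strong carbonyl and a sulfur-hydrogen bond would replace the two broken single bonds. It reasoned that the gain from thione to carbonyl would compensate the loss of the carbon-oxygen bond. It expected the electronic energy to come out slightly downhill.

For the height of the saddle point, unless something else is named, an energy here is an electronic energy at ωB97M-V/def2-TZVP on geometries from B3LYP-D3(BJ)/def2-SVP in the gas phase, and a barrier is counted from the reactant at its lowest located minimum. The calculation gives the step a barrier of 43.0 kcal/mol in electronic energy above the reactant at its lowest located minimum at ωB97M-V/def2-TZVP//B3LYP-D3(BJ)/def2-SVP in the gas phase. The blind forecast of 32.0 kcal/mol for the barrier in electronic energy above the reactant at its lowest located minimum at ωB97M-V/def2-TZVP//B3LYP-D3(BJ)/def2-SVP in the gas phase was 11.0 kcal/mol too low.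

Next comes the choice of level. Keeping the structures of the saddle point and of the minima on both sides as B3LYP-D3(BJ)/def2-SVP gave them, the barrier in electronic energy above the reactant at its lowest located minimum in the gas phase is 37.3 kcal/mol at B3LYP-D3(BJ)/def2-SVP, 38.2 kcal/mol at PBE0-D3(BJ)/def2-TZVP, 43.5 kcal/mol at ωB97X-D/def2-SVP and 43.0 kcal/mol at ωB97M-V/def2-TZVP. Two of these levels can be set against the one that supplied the geometries. First, set against B3LYP-D3(BJ)/def2-SVP, PBE0-D3(BJ)/def2-TZVP//B3LYP-D3(BJ)/def2-SVP moves the barrier, counted from the reactant at its lowest located minimum, by 0.9 kcal/mol, which counts as about the same, both in electronic energy in the gas phase. Second, set against B3LYP-D3(BJ)/def2-SVP, ωB97X-D/def2-SVP//B3LYP-D3(BJ)/def2-SVP raises the barrier, counted from the reactant at its lowest located minimum, by 6.2 kcal/mol, both in electronic energy in the gas phase.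

The medium comes last among the variations of the barrier. Going from the gas phase to a conductor-like polarizable continuum model of acetonitrile at B3LYP-D3(BJ)/def2-SVP, in electronic energy, lowers the barrier, counted from the reactant at its lowest located minimum, by 1.7 kcal/mol. Next, going from the gas phase to the SMD (solvation model based on density) continuum model of acetonitrile at B3LYP-D3(BJ)/def2-SVP, in electronic energy, lowers the barrier, counted from the reactant at its lowest located minimum, by 1.7 kcal/mol. For the remaining solvent, going from the gas phase to the SMD (solvation model based on density) continuum model of toluene at B3LYP-D3(BJ)/def2-SVP, in electronic energy, moves the barrier, counted from the reactant at its lowest located minimum, by 1.0 kcal/mol, which counts as about the same.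

Where the step leads remains to be said. The step has a reaction energy in electronic energy between the minima at the two ends of the path at B3LYP-D3(BJ)/def2-SVP in the gas phase that comes to 11.1 kcal/mol. It also has a reaction energy in electronic energy between the minima at the two ends of the path at ωB97M-V/def2-TZVP//B3LYP-D3(BJ)/def2-SVP in the gas phase that comes to 10.7 kcal/mol. It further has a reaction energy in electronic energy between the separate, relaxed molecules of the two sides at ωB97M-V/def2-TZVP//B3LYP-D3(BJ)/def2-SVP in the gas phase that comes to 16.3 kcal/mol. The blind forecast of -4.0 kcal/mol for the reaction energy in electronic energy between the separate, relaxed molecules of the two sides at ωB97M-V/def2-TZVP//B3LYP-D3(BJ)/def2-SVP in the gas phase was 20.3 kcal/mol too low.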